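Start with what sits on the reacting atoms in `[CH3:9][OH:5].COc1cccc([C:8](C(F)F)=[O:2])c1>>[CH2:9]=[O:5].COc1cccc([C@H:8](C(F)F)[OH:2])c1`. The step drawn here, read from left to right, is an uncatalysed transfer of two hydrogens from an alcohol to a carbonyl group. Which molecule carries the two hydrogens at the outset? That is methanol, `[CH3:9][OH:5]`. Its carbon C9 bears three hydrogens, H9 among them, and its oxygen O5 bears H5 along with C9. And the partner? You have the ketone `COc1cccc([C:8](=[O:2])C(F)F)c1`, whose carbonyl carbon C8 is doubly bonded to O2 and has no hydrogen of its own. C8 bears two carbon groups: a difluoromethyl group and a benzene ring. What else does that ring carry? It has a methoxy group, placed meta to the ring carbon joined to C8.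

Now, which bonds change? On the methanol side, H9-C9 breaks and O5-H5 breaks. On the ketone side, H9-C8 forms and H5-O2 forms. Notice where each hydrogen goes: H9 passes from carbon to carbon, from C9 to C8, and H5 passes from oxygen to oxygen, from O5 to O2. Meanwhile C9-O5 rises to a double bond and C8-O2 drops to a single bond. The methoxy group, the ring and the two fluorines carry no bond that changes.

What do you have on the right? One product is formaldehyde, `[CH2:9]=[O:5]`, with its new double bond between C9 and O5. The other is the alcohol `COc1cccc([C@@H:8]([OH:2])C(F)F)c1`, in which C8 now bears the former H9 and O2 bears the former H5, and C8 is drawn as a stereocentre of one configuration.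

On geometries from B3LYP-D3(BJ)/def2-SVP throughout: electronic energies in the gas phase, with barriers from the separated molecules. 30.3 kcal/mol at M06-2X/def2-TZVP, 31.3 kcal/mol at ωB97M-V/def2-TZVP: this step's barrier moves by +1.0 kcal/mol between the two. Among the 92 steps of its class computed alike the median move is +1.3 kcal/mol; between +0.9 kcal/mol and +1.6 kcal/mol lie eight of ten: this step lies inside that span. The barrier at M06-2X/def2-TZVP with the class's median added came within 0.4 kcal/mol of the barrier at ωB97M-V/def2-TZVP in eight of ten or more of these steps: allow for as much on a next step of the class. This step's own sum, 31.6 kcal/mol, misses its barrier at ωB97M-V/def2-TZVP by 0.3 kcal/mol: within the allowance; taken as it is, the barrier at M06-2X/def2-TZVP misses that at ωB97M-V/def2-TZVP by 1.0 kcal/mol; this step is itself among the 92 steps counted.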